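`C/[CH:2]=[CH:1]/[CH2:6][O:9]/[CH:8]=[CH:5]\[N+](=O)[O-]`

The ring of six atoms in which the bonds change, C2, C1, C6, O9, C8 and C5, stands at the saddle point of this step, whose reaction as drawn is `C/[CH:2]=[CH:1]/[CH2:6][O:9]/[CH:8]=[CH:5]\[N+](=O)[O-]>>C[C@H:2]([CH:1]=[CH2:6])[C@H:5]([N+](=O)[O-])[CH:8]=[O:9]`. Read the left-hand structure along its chain. C2 carries the methyl group and is doubly bonded to C1; C1 is joined to the methylene carbon C6; C6 is joined to the oxygen O9; O9 is joined to C8; C8 is doubly bonded to C5; and C5 carries the nitro group. These six atoms make an open chain with C2 at one end and C5 at the other, and each end is a carbon of a carbon-carbon double bond. The right-hand structure holds the same atoms, so the step is a rearrangement of one molecule. In it C2 and C5 are bonded, and O9 is no longer bonded to C6. At the saddle point the six atoms take the shape of a boat.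

Going round them, C5-C2 forms and O9-C6 breaks. Four bonds remain to be accounted for. C8-O9 rises to a double bond, C6-C1 rises to a double bond, C5-C8 drops to a single bond and C1-C2 drops to a single bond. The product thus ends in a vinyl group made of C1 and C6, and O9 is the oxygen of an aldehyde group at C8. The methyl and nitro groups stay on their carbons. In the product C2 carries the methyl group, the vinyl group, a hydrogen and C5, and C5 carries the nitro group, the aldehyde carbon C8, a hydrogen and C2. Each of the two is a stereocentre in the drawn product.

No structure was relaxed in a solvent: each number there rests on single points at the gas-phase geometries and is set against the gas phase; energies are electronic, at B3LYP-D3(BJ)/def2-SVP, the barrier counted from the minimum at the reactant end of the path; 0.5 kcal/mol or less counts as about the same. For this step the calculation finds a barrier of 26.9 kcal/mol in the gas phase. In acetonitrile the conductor-like model lowers the barrier by 3.9 kcal/mol and SMD lowers it by 3.0 kcal/mol. In toluene the conductor-like model lowers the barrier by 2.1 kcal/mol and SMD lowers it by 1.2 kcal/mol. In the conductor-like model the barrier comes out 1.8 kcal/mol lower in acetonitrile than in toluene. The charges are IAO charges. The labelled atoms are C2, C1, C6, O9, C8 and C5 as drawn in the reaction; at them C5-C2 forms, O9-C6 breaks, C8-O9 rises to a double bond, C6-C1 rises to a double bond, C5-C8 drops to a single bond and C1-C2 drops to a single bond. Signs aside, the labelled atoms bear 0.13 e more charge at the transition state than at the reactant end of the path. Of every 100 steps computed alike whose labelled atoms bear over 0.10 e more charge, signs aside, at the transition state, acetonitrile in the conductor-like model lowers the barrier in 64, leaves it about the same in 20 and raises it in 16: this step is one of the 64 with the lower barrier; in SMD acetonitrile lowers this step's barrier.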